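Notes to self on the fragmentation of `CCN1C[C@H]1C`. Labelled, the whole step is `C[C@H]1[N:3]([CH2:9][CH3:5])[CH2:6]1>>[CH2:5]=[CH2:9].[H][H].C[C@H]1[N:3]=[CH:6]1`.

What sits where. N3 is the nitrogen of a three-membered ring. It carries an ethyl group, with the methylene C9 on N3 and the methyl carbon C5 at the outer end. H5 is one of the hydrogens on C5. C6 is the ring methylene next to N3, and H6 is one of its hydrogens. The other ring carbon bears a methyl group and keeps its drawn stereocentre throughout. Three fragments come out: `C=C`, `[H][H]` and `C[C@@H]1C=N1`.

Bond bookkeeping. C5-H5 breaks, C6-H6 breaks and C9-N3 breaks. H5-H6 forms. C5-C9 rises to a double bond, and N3-C6 rises to a double bond inside the small ring. The reacting atoms H6, C6, N3, C9, C5 and H5 close a ring of six atoms at the transition state.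

What would one expect from the structures alone? The forecaster reasoned that a hydrogen is a poor partner to receive another hydrogen. It reasoned that the new bond between the hydrogens could not pay for two strong carbon-hydrogen bonds. The forecaster argued that a double bond inside a three-membered ring should make the product side costly, and that this should push the transition state toward the products. So a very high barrier and a late transition state were expected. On sequence, the forecaster thought that C6-H6 could loosen ahead of C9-N3, since the nitrogen lone pair and the growing double bond to C6 should help H6 leave. It reasoned that C9-N3 could give way only once H5 had left C5. The hydrogen transfer was expected to go ahead, with the carbon-nitrogen cleavage finished in a second phase, so the path should show two stages.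

Conventions before any number: energies are given in electronic energy at B3LYP-D3(BJ)/def2-SVP in the gas phase, unless something else is named, and a barrier is counted from the minimum at the reactant end of the path. Also, by bond order is meant the Wiberg bond order in the IAO basis, by charge the IAO charge.

Now along the path, from the reactant end. Things to look at near the start are the gap between the two hydrogens and the ethyl-to-nitrogen distance: 26% into the stretch of the path in which the bonds change, the electronic energy at B3LYP-D3(BJ)/def2-SVP in the gas phase stands at 52.4 kcal/mol above the minimum at the reactant end of the path; H5-H6 is 1.52 Å long (bond order 0.04), C5-H5 is 1.12 Å long (0.88), C9-N3 is 2.11 Å long (0.78), C6-H6 is 1.12 Å long (0.88).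

Where is the top? The calculation gives that the transition state lies at 60% of the stretch of the path in which the bonds change. On the position: the blind forecast that the transition state would be late holds: judged by how far the bond changes have come, the transition state is late.

How high is it? The calculation gives an 87.8 kcal/mol barrier in electronic energy above the minimum at the reactant end of the path at B3LYP-D3(BJ)/def2-SVP in the gas phase. With the second functional on the same geometry it gives a 93.4 kcal/mol barrier in electronic energy above the minimum at the reactant end of the path at ωB97M-V/def2-TZVP//B3LYP-D3(BJ)/def2-SVP in the gas phase. On the height: the blind forecast of 72.0 kcal/mol for the barrier in electronic energy above the minimum at the reactant end of the path at B3LYP-D3(BJ)/def2-SVP in the gas phase came out 15.8 kcal/mol too low.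

How do the two carbon-hydrogen bonds behave relative to each other? The calculation gives that along the path C5-H5 and C6-H6 change together. At the top, at the transition state, C5-H5, C9-N3 and C6-H6 are about equally far along. On the sequence: the blind forecast that C6-H6 would change before C9-N3 along the path has the numbers near the start leaning against it: they put C9-N3 ahead, though the lead is not large enough on every measure for a firm call. On the shape of the path: the forecast that the path would run in two stages does not hold: the path has a single stage.

Last stop is the product end, where the thing to check is how the three fragments stand to one another: 98% into the stretch of the path in which the bonds change, the electronic energy at B3LYP-D3(BJ)/def2-SVP in the gas phase stands at 76.9 kcal/mol above the minimum at the reactant end of the path; H5-H6 is 0.77 Å long (bond order 0.93), C5-H5 is 2.04 Å long (0.05), C9-N3 is 2.38 Å long (0.08), C6-H6 is 2.18 Å long (0.03).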